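`CC(C)(C)[C@@H:9]1[CH2:4][O:8][C:6]1=O>>CC(C)(C)[CH:9]=[C:6]=O.[CH2:4]=[O:8]`

`O=[C:6]1[O:8][CH2:4][C@H:9]1c1ccccn1>>O=[C:6]=[CH:9]c1ccccn1.[O:8]=[CH2:4]`

Read from left to right, both reactions drawn here are of one class: each is a [2+2] cycloreversion of a beta-lactone to a ketene and a carbonyl compound.

The single change between the two structures is the group on C9: the tert-butyl member carries a tert-butyl group there, and the 2-pyridyl member carries a pyridine ring, bound through the ring carbon next to its nitrogen. Each reactant is a four-membered lactone ring made of three carbons and one oxygen, with a second oxygen outside the ring as a carbonyl oxygen. Going round the ring, the carbonyl carbon C6 is bonded to the ring oxygen O8, O8 to the methylene carbon C4, C4 to C9, and C9 back to C6. In both reactions two ring bonds break, C9-C4 and O8-C6. C9-C6 rises to a double bond, and C4-O8 rises to a double bond. The changed group therefore stands directly on a reacting atom: C9 loses its bond to C4 and keeps its hydrogen and its group. The products are two separate molecules in each reaction: a ketene built on C6 and C9, bearing the member's group, and formaldehyde, built on C4 and O8.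

For either member a barrier is the height above the reactant at its lowest located minimum; both kinds of energy rest on the geometries computed at B3LYP-D3(BJ)/def2-SVP, and the harmonic frequencies are computed there too; the numbers compared are barriers at B3LYP-D3(BJ)/def2-SVP in the gas phase; which barrier is the lower is said only for gaps over 1.0 kcal/mol; a free energy here means 298.15 K and an ideal gas at 1 atm for every molecule.

In electronic energy the barrier is 57.4 kcal/mol for the tert-butyl member and 50.9 kcal/mol for the 2-pyridyl member; the gap is 6.5 kcal/mol, and the lower barrier is the 2-pyridyl member's.

The barriers in free energy are 52.8 kcal/mol for the tert-butyl member and 47.8 kcal/mol for the 2-pyridyl member; the 2-pyridyl member's is the lower by 5.0 kcal/mol.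

Between electronic energy and free energy the two barriers move by -4.6 kcal/mol (the tert-butyl member) and -3.1 kcal/mol (the 2-pyridyl member): the gap (the 2-pyridyl member's barrier less the tert-butyl member's) goes from -6.5 kcal/mol to -5.0 kcal/mol and so moves by 1.5 kcal/mol.

Taking the counted pairs of the class together, 170 pairs of 138 reactions, a gap moves by 0.5 kcal/mol in the median where a barrier moves by 3.4 kcal/mol (sizes alone), and by 0.8 kcal/mol or less in eight pairs of ten; 129 of the pairs have a gap that is called in electronic energy: in free energy the order is kept in 115 of these, turned round in none and too close to call in 14; the count takes in this pair too.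

Should a further pair of this class come up, the gap in free energy is estimated as the gap in electronic energy, plus or minus 0.8 kcal/mol in eight cases of ten; against a gap's 0.5 kcal/mol, a barrier's own median move is 3.4 kcal/mol: twice as much or more; what is counted is what the change of the kind of energy does to a pair's gap, not the error of the harmonic treatment.

This pair's gap moves by 1.5 kcal/mol, beyond the allowance of 0.8 kcal/mol; the order of the two holds, with the 2-pyridyl member the lower in electronic energy as in free energy.

How often such an estimate holds was counted on some computed cases of the class; for further cases it may hold less often.

On the same geometries the more reliable ωB97M-V/def2-TZVP gives electronic barriers of 61.2 kcal/mol for the tert-butyl member and 59.0 kcal/mol for the 2-pyridyl member. In free energy, by the same corrections as above, they become 56.6 kcal/mol for the tert-butyl member and 55.9 kcal/mol for the 2-pyridyl member, so there the two barriers are too close to rank.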